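In `[c:4]1([O-:7])nc(-c2nc3ccc(cc3s2)OC)sc1C.[CH3:2][Cl:1]>>[CH3:2][O:7][c:4]1c(sc(-c2nc3ccc(OC)cc3s2)n1)C.[Cl-:1]` two bonds have to change: O7-C2 forms and C2-Cl1 breaks. On the left the negative charge sits on O7, which is bonded to C4. On the right the negative charge sits on Cl1, and the methyl carbon C2 is bonded to O7.

The step is a halide displacement at carbon by an aryloxide.

How high is the barrier of this step? Once a number stands, two further questions are open. What becomes of it in another kind of energy? And what becomes of it when the count begins somewhere else?

Take the height itself. Here the measure is gas-phase electronic energy, from the separated molecules, unless said otherwise. The source of structures and energies is OrbMol v2 (a neural network potential). On that footing the step has a barrier of 4.0 kcal/mol, in electronic energy, above the isolated molecules. One initial conformer lies behind the barrier.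

Now the kind of energy. The bare electronic number holds no vibrations and no temperature, and the next kind on hand brings both in, with a special treatment of the soft modes. In the treatment after Grimme, each vibration receives an entropy between that of a harmonic oscillator and that of a free rotor, and the softer the vibration, the closer it comes to the rotor, while zero-point energy and enthalpy stay harmonic. In free energy (low modes after Grimme, 1 atm and 298 K), the barrier counted from the separate molecules lies 11.4 kcal/mol above its value in electronic energy. The step then has a barrier of 15.4 kcal/mol, in free energy, above the separated molecules.

Last comes the zero of the count. Two partners offer two candidates: the molecules apart from each other, or the pair bound to one another in a minimum of its own. The electronic barrier is 10.3 kcal/mol higher from the complex of both partners than from the isolated molecules. The same saddle point then carries a barrier of 14.3 kcal/mol, in electronic energy, above the partners' complex. With the pair kept as the zero, the kind of energy changes once more, and this step has a barrier of 15.6 kcal/mol, in free energy, above the complex of the two partners. The potential imitates ωB97M-V in def2-TZVPD.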